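Read off the reaction `O=[C:3]([N:5]=[N+:4]=[N-:9])[C:8]1(c2ccccc2F)CC1>>[N:9]#[N:4].O=[C:3]=[N:5][C:8]1(c2ccccc2F)CC1`, C8-N5 forms, C8-C3 breaks and N5-N4 breaks. As drawn, from left to right, this step is a Curtius rearrangement. The reactant is an acyl azide. Its carbonyl carbon, C3, carries the oxygen, the azide chain through N5, and the ring carbon C8. The chain runs from N5 through N4 to N9, with a formal positive charge on N4 and a formal negative charge on N9, and the molecule as a whole is neutral. C8 is a quaternary carbon. It belongs to a three-membered ring completed by two methylene groups, and it also bears a phenyl ring whose fluorine stands on the carbon next to the point of attachment. Bonding changes at four of the labelled atoms along the chain and at C8. The link between C8 and the carbonyl carbon is cut as C8-C3 breaks, and the azide chain is cut as N5-N4 breaks. C8-N5 forms, and C3-N5 rises to a double bond. The fluorine, the phenyl ring and the two methylene groups stand outside the list of changing bonds. Two neutral molecules result. N4 and N9 leave as dinitrogen, joined by a triple bond, and the other product is an isocyanate, in which C3 bears the oxygen and N5 by double bonds and the ring carbon C8 now bears N5.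
Electronic energies in the gas phase, barriers from the reactant at its lowest located minimum; both levels on geometries from B3LYP-D3(BJ)/def2-SVP. -5.6 kcal/mol: by so much this step's barrier moves from B3LYP-D3(BJ)/def2-SVP, 39.3 kcal/mol, to B3LYP-D3(BJ)/def2-TZVP, 33.7 kcal/mol. Among the 211 steps of its class computed alike the median move is -5.7 kcal/mol; between -6.8 kcal/mol and -5.2 kcal/mol lie eight of ten: this step lies inside that span. A next step of this class computed alike: its barrier at B3LYP-D3(BJ)/def2-SVP plus the class's median, give or take 1.1 kcal/mol, is what to expect at B3LYP-D3(BJ)/def2-TZVP: it held in eight of ten or more of these steps. This step's own sum, 33.6 kcal/mol, misses its barrier at B3LYP-D3(BJ)/def2-TZVP by 0.1 kcal/mol: within the allowance; with nothing added the two barriers lie 5.6 kcal/mol apart; this step is one of the 211 steps counted.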